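`CC(C)C[C:2]([C:9](C)=[O:6])=[C:8]=[O:4].C[C:1]#[CH:10]>>CC(C)C[c:2]1[c:9](C)[o:6][c:1](C)[cH:10][c:8]1=[O:4]`

`CC(C)C[C:2]([C:9](C)=[O:6])=[C:8]=[O:4].CO[C:1]#[CH:10]>>CO[c:1]1[o:6][c:9](C)[c:2](CC(C)C)[c:8](=[O:4])[cH:10]1`

Each of the two reactions drawn here, read from left to right, is a [4+2] cycloaddition of an alpha-oxoketene with an alkyne to a 4H-pyran-4-one.

One group differs between the two structures: the methyl member has a methyl group on C1 of the alkyne, and the methoxy member has a methoxy group there, joined through its oxygen. The other partner is the same molecule in both reactions, a ketene. Its C2 carries an isobutyl chain and an acetyl group. C8 is the ketene carbon, double-bonded to C2 and to O4, and C9 is the acetyl carbon, double-bonded to O6. The alkyne has the changed group on C1 and a hydrogen on its terminal carbon, C10. In both members two bonds form, O6-C1 and C8-C10, and no bond breaks. O6-C9 drops to a single bond, C2-C8 drops to a single bond, C1-C10 drops to a double bond, and C9-C2 rises to a double bond. The changed group therefore sits directly on an atom that takes on a new bond. Each product is a six-membered ring holding one oxygen, a pyranone. On that ring, C8 bears O4 as the ketone, C2 the isobutyl chain, C9 a methyl group, and C1 the changed group.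

The two barriers have one kind of zero: the separated molecules; no structure is optimised anew for the other kind of energy: geometries and harmonic frequencies are those of B3LYP-D3(BJ)/def2-SVP; the barriers are told at B3LYP-D3(BJ)/def2-SVP, in the gas phase, all of them; a gap is called only where it is larger than 1.0 kcal/mol; a free energy here means 298.15 K and an ideal gas at 1 atm for every molecule; two freely moving molecules have become one body at the saddle point, which trades translation and rotation for vibration, and the free energy counts this trade where the electronic energy does not.

The methyl member's barrier stands at 15.9 kcal/mol and the methoxy member's at 7.2 kcal/mol in electronic energy; the methoxy member's is the lower by 8.7 kcal/mol.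

In free energy one finds a barrier of 29.4 kcal/mol for the methyl member and of 21.7 kcal/mol for the methoxy member: the two lie 7.7 kcal/mol apart, and the methoxy member has the lower barrier.

The methyl member's barrier moves by +13.5 kcal/mol from electronic energy to free energy, the methoxy member's by +14.5 kcal/mol; taken as the methoxy member's barrier less the methyl member's, the gap is -8.7 kcal/mol in electronic energy and -7.7 kcal/mol in free energy, a move of 1.0 kcal/mol.

Over 299 counted pairs, made of 216 reactions of this class, the same change of the kind of energy moves a barrier by 12.7 kcal/mol in the median and a pair's gap by 0.5 kcal/mol, sizes without sign; eight of ten gaps move by 0.8 kcal/mol or less; counted over the 196 pairs whose gap is called in electronic energy: the same order in free energy in 170, the other order in none, too close to call in 26; this pair is one of those counted.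

Where a further pair of the class comes in, the estimate of the gap in free energy is the gap in electronic energy, to within 0.8 kcal/mol in eight cases of ten; the barriers themselves move at least twice as far: 12.7 kcal/mol in the median against 0.5 kcal/mol; these numbers leave aside how near the harmonic treatment comes to the truth.

Here the gap moves by 1.0 kcal/mol and so lies beyond the 0.8 kcal/mol that eight of ten keep; and the order stands: the lower barrier is the methoxy member's in electronic energy and in free energy.

How often such an estimate holds was counted on some computed cases of the class; for further cases it may hold less often.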